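Which bonds change in the step `[CH:4]#[N+:1][NH-:3].N#CC1=CC(=O)[CH:9]=[CH:6]C1=O>>N#CC1=CC(=O)[C@@H:9]2[CH:4]=[N:1][NH:3][C@@H:6]2C1=O`, and how is its reaction energy corrected?

The bonds change in a ring of five atoms: C4, N1, N3, C6 and C9. As drawn, from left to right, this step is a 1,3-dipolar cycloaddition of a nitrile imine to an alkene.

Two molecules stand on the left. One, `[CH:4]#[N+:1][NH-:3]`, is a chain of three heavy atoms: C4 at one end carries one hydrogen, N1 in the middle carries the positive formal charge, and N3 at the other end carries one hydrogen and the negative formal charge. C4-N1 is drawn as a triple bond. The other molecule, `N#CC1=CC(=O)[CH:9]=[CH:6]C1=O`, is a six-membered ring with two carbonyl groups and two carbon-carbon double bonds, and a cyano group stands on one of these double bonds. The second double bond is C9-C6, and each of its two atoms carries one hydrogen and stands next to a carbonyl carbon.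

One molecule stands on the right, `N#CC1=CC(=O)[C@@H:9]2[CH:4]=[N:1][NH:3][C@@H:6]2C1=O`, with a new five-membered ring fused to the six-membered ring along C9-C6. Two bonds form: C4-C9 is one new link between the molecules, and N3-C6 is the other. C9-C6 drops to a single bond, and C4-N1 is drawn as a double bond. No drawn bond breaks. The formal charges on N1 and N3 are gone, and C9 and C6 are now stereocentres.

Both reaction energies are taken between the separate, relaxed molecules of the two sides, the reactant side's energy being taken off the product side's; geometries, harmonic frequencies and energies are all computed at B3LYP-D3(BJ)/def2-SVP in the gas phase; throughout this class two molecules become one. A correction of +5.5 kcal/mol leads from this step's reaction energy of -57.2 kcal/mol in electronic energy to -51.7 kcal/mol with zero-point energy. Every vibration keeps some energy even at absolute zero, its zero-point energy; two molecules end as one, so free motion has turned into further vibrations, and the product side holds more zero-point energy. Across all classes, over 22,029 computed steps in which two molecules become one (none larger than 28 non-hydrogen atoms), +4.5 kcal/mol is the median correction, and from +3.4 kcal/mol to +5.6 kcal/mol lie four in five; where no class is known, add 4.5 kcal/mol to the electronic reaction energy and keep a margin of 1.1 kcal/mol. That margin comes from the classes counted, most of them cycloadditions, and holds less often outside them. Set apart as this class, 324 counted steps show a median correction of +5.7 kcal/mol, with +4.5 kcal/mol to +6.3 kcal/mol for four in five; this step lies inside that range. The reaction energy with zero-point energy of a further step of this class is estimated by its electronic reaction energy plus 5.7 kcal/mol, the margin being 1.2 kcal/mol, that range's farthest reach from its median; a margin here is on the correction alone, not on the reaction energy's own accuracy. On this step, by the count of molecules alone, -57.2 kcal/mol plus 4.5 kcal/mol gives -52.7 kcal/mol, 1.0 kcal/mol from the computed -51.7 kcal/mol: inside the count's margin of 1.1 kcal/mol. By the class's median, -57.2 kcal/mol plus 5.7 kcal/mol, the estimate for this step is -51.5 kcal/mol: a gap of 0.2 kcal/mol to the computed -51.7 kcal/mol, inside the class's margin of 1.2 kcal/mol; here the class's rule comes nearer.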